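The question asks which bonds change in `C=[C:6]1C[C:9](N)=[CH:4][NH:5]1>>[H]/[N:5]=[CH:4]/[C:9]1(N)C[C:6]1=C`, in what order, and how high the barrier is.

C6 carries an exocyclic methylene group and is bonded to N5, which bears one hydrogen. C9 carries an amino group and is double-bonded to C4, and C4 bears one hydrogen and is bonded to N5. A ring methylene group links C6 to C9. The reactant is a five-membered ring. The product holds a three-membered ring. There C9 bears the amino group and the imine carbon C4, and C6 keeps its exocyclic methylene group. Reading the two sides against each other, C9-C6 forms and N5-C6 breaks. N5-C4 rises to a double bond, and C9-C4 drops to a single bond.

The forecaster reasoned that the amino group on C9 would push that carbon to attack C6 while N5 would leave it, but was mistaken about the amino group, whose push goes to the far carbon of the double bond, C4, not to C9. It reasoned that building a three-membered ring and losing conjugation would place the product well above the reactant, and it concluded that a late transition state would result. The forecaster argued that the new bond at an already doubly bonded carbon would hold the barrier up, and that the amino group on C9 and what it mistook for allylic character at C6, which is in fact vinylic, would ease the barrier somewhat. N5-C6 was thought to be the weakest link, and the forecaster expected it to lengthen first while C9-C6 would close subsequently. The forecaster concluded that the separated charge would be too poorly stabilised to survive as an intermediate, and that the path would run in one stage.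

The calculation takes over from here. Barriers are counted from the minimum at the reactant end of the path; unless something else is named they are given in electronic energy, in the gas phase, at B3LYP-D3(BJ)/def2-SVP. Also, by bond order is meant the Wiberg bond order in the IAO basis, by charge the IAO charge.

On the climb, attention goes to the two bonds at C6, C9-C6 and N5-C6. At 49% of the stretch of the path in which the bonds change the electronic energy at B3LYP-D3(BJ)/def2-SVP in the gas phase is 77.5 kcal/mol above the minimum at the reactant end of the path, with C9-C6 at 2.22 Å (bond order 0.21), N5-C6 at 2.21 Å (0.48).

Where does the transition state lie? The transition state lies at 59% of the stretch of the path in which the bonds change.

How far have the bonds come there? The blind forecast that the transition state would be late does not hold: judged by how far the bond changes have come at the transition state, 55% on average (under 40% early, over 60% late), the transition state is central; the per cent of the stretch says where it lies on the way, which is another measure.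

How high is the climb? The calculation gives a barrier in electronic energy above the minimum at the reactant end of the path at ωB97M-V/def2-TZVP//B3LYP-D3(BJ)/def2-SVP in the gas phase that comes to 84.5 kcal/mol. Beside it stands a barrier in electronic energy above the minimum at the reactant end of the path at B3LYP-D3(BJ)/def2-SVP in the gas phase that comes to 80.5 kcal/mol. The blind forecast of 42.0 kcal/mol for the barrier in electronic energy above the minimum at the reactant end of the path at B3LYP-D3(BJ)/def2-SVP in the gas phase was 38.5 kcal/mol too low.

Do C9-C6 and N5-C6 change in step or one after the other? N5-C6 reaches half of its change at 45% of the stretch of the path in which the bonds change, and C9-C6 reaches half of its change at 70% of that stretch. The blind forecast that N5-C6 would change before C9-C6 along the path holds: along the path C9-C6 lags behind N5-C6.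

How many stages does the path have? The forecast that the path would run in one stage holds: the path runs in one stage.

Back now to C9-C6 and N5-C6 along the path. At 99% of the stretch of the path in which the bonds change the electronic energy at B3LYP-D3(BJ)/def2-SVP in the gas phase is 52.4 kcal/mol above the minimum at the reactant end of the path, with C9-C6 at 1.67 Å (bond order 0.83), N5-C6 at 2.66 Å (0.03). The point at 99% of that stretch is not the path's end: its energy stands 18.2 kcal/mol above the minimum at the product end of the path. The whole step carries a reaction energy in electronic energy between the minima at the two ends of the path at B3LYP-D3(BJ)/def2-SVP in the gas phase that comes to 34.2 kcal/mol.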